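Which bonds change in this step, and what barrier does the calculation give it?

Take the step as drawn, `O=[C:2]1[CH2:7][C@@:4](c2cc(F)cc(F)c2)(C(F)(F)F)[O:5]1>>O=[C:2]=[CH2:7].Fc1cc(F)cc([C:4](C(F)(F)F)=[O:5])c1`, and start with the groups on its reacting atoms. C4 bears two groups outside the ring: a phenyl ring with fluorine at both meta positions, and a trifluoromethyl group. C7, its neighbour, is a methylene carbon with two hydrogens and no other substituent. C2 is a carbonyl carbon, with its oxygen double-bonded outside the ring. O5 is the ring oxygen, bonded to C4 and to C2, in a four-membered ring.

The step drawn here, read from left to right, is a [2+2] cycloreversion of a beta-lactone to a ketene and a carbonyl compound.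

Two bonds break: C7-C4, a carbon-carbon bond, and O5-C2, a carbon-oxygen bond. These two share no atom, and one molecule gives two. One product holds C2 and C7. There, C7-C2 rises to a double bond, and C2 has two double bonds, one to its oxygen and one to C7: this is the ketene. The other product holds C4 and O5. There, C4-O5 rises to a double bond, and the carbonyl carbon C4 bears the difluorophenyl ring and the trifluoromethyl group. C4 is drawn as a stereocentre in the reactant; in this carbonyl compound it has three neighbours and no stereo mark.

Each barrier stands above the reactant at its lowest located minimum; the level is B3LYP-D3(BJ)/def2-SVP throughout, and the kind of energy is electronic; every structure stays as optimised in the gas phase; a solvent model changes the energy alone. From a conductor-like polarizable continuum model of acetonitrile to the SMD (solvation model based on density) continuum model of acetonitrile this step's barrier goes from 54.9 kcal/mol to 55.6 kcal/mol, a shift of +0.7 kcal/mol with the change of model. Across the 167 steps counted in this class, the shifts centre on a median of +0.5 kcal/mol, with eight of ten inside +0.3 kcal/mol to +0.8 kcal/mol; this step is one of the counted; it lies within that span. Where a further step of this class comes in, add 0.5 kcal/mol to the value in the conductor-like model of acetonitrile, and the result estimates that step's barrier in the SMD model of acetonitrile; the margin on that is 0.3 kcal/mol, the farthest that the span runs from its median; the margin takes up the spread of the shift: how near a continuum model comes to a real solvent is another matter; more than half of the median shift is margin here (0.3 kcal/mol of 0.5 kcal/mol): the direction carries to a further step, the size much less so. Worked through for this step, 54.9 kcal/mol plus 0.5 kcal/mol equals 55.4 kcal/mol, beside 55.6 kcal/mol computed in the SMD model of acetonitrile, a distance of 0.2 kcal/mol, inside the margin; the barrier in the conductor-like model of acetonitrile, left as it is, lies 0.7 kcal/mol from the value computed in the SMD model of acetonitrile.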